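Let us put the step on the board: `FC(F)(F)[C:5]#[N+:6][O-:2].O=S(=O)(c1ccc(Cl)cc1)[C:7]#[N:8]>>O=S(=O)(c1ccc(Cl)cc1)[c:7]1[o:2][n:6][c:5](C(F)(F)F)[n:8]1`. On the left, C5 carries the trifluoromethyl group and is triple-bonded to N6, which has a positive formal charge and bears O2 with a negative one. In the other molecule, C7 carries the sulfonyl group with its chlorophenyl ring and is triple-bonded to N8. Two bonds must form, C5-N8 and O2-C7. The right-hand side shows a ring of five atoms, with the sulfonyl group still on C7 and the trifluoromethyl group still on C5. The step drawn here, read from left to right, is a 1,3-dipolar cycloaddition of a nitrile oxide to a nitrile.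

Which number do we write down as the barrier of this step? And how far apart do the candidates stand? We begin with a convention: unless something else is named, an energy here is an electronic energy at ωB97M-V/def2-TZVP on geometries from B3LYP-D3(BJ)/def2-SVP in the gas phase, and a barrier is counted from the separated molecules. On that footing the step has a barrier of 11.9 kcal/mol in electronic energy above the separated molecules at ωB97M-V/def2-TZVP//B3LYP-D3(BJ)/def2-SVP in the gas phase.

Now we walk along the kinds of energy. Next in the row comes a barrier of 12.4 kcal/mol in electronic energy with zero-point energy above the separated molecules at ωB97M-V/def2-TZVP//B3LYP-D3(BJ)/def2-SVP in the gas phase. The enthalpy of activation is the enthalpy difference between the transition state and the reactants, which puts the vibrational zero-point and thermal terms and the pressure-volume term on top of the electronic energy difference. For this kind we write a barrier of 12.1 kcal/mol in enthalpy above the separated molecules at ωB97M-V/def2-TZVP//B3LYP-D3(BJ)/def2-SVP in the gas phase. Free energy comes next, and the board takes a barrier of 26.1 kcal/mol in free energy (harmonic, 1 atm) above the separated molecules at ωB97M-V/def2-TZVP//B3LYP-D3(BJ)/def2-SVP in the gas phase. Another treatment of the low modes brings us to a barrier of 26.5 kcal/mol in free energy (low modes after Grimme, 1 atm) above the separated molecules at ωB97M-V/def2-TZVP//B3LYP-D3(BJ)/def2-SVP in the gas phase. The other standard state gives a barrier of 24.2 kcal/mol in free energy (harmonic, 1 M) above the separated molecules at ωB97M-V/def2-TZVP//B3LYP-D3(BJ)/def2-SVP in the gas phase, and beside it stands a barrier of 24.6 kcal/mol in free energy (low modes after Grimme, 1 M) above the separated molecules at ωB97M-V/def2-TZVP//B3LYP-D3(BJ)/def2-SVP in the gas phase. We can also write this passage as shifts on the level used for the geometries. Going from electronic energy to free energy (harmonic, 1 atm) at B3LYP-D3(BJ)/def2-SVP in the gas phase raises the barrier, counted from the separated molecules, by 14.2 kcal/mol. In the same way, going from electronic energy to free energy (low modes after Grimme, 1 M) at B3LYP-D3(BJ)/def2-SVP in the gas phase raises the barrier, counted from the separated molecules, by 12.7 kcal/mol.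

What happens when we keep the geometries and take other levels of theory? Here is the whole row: on the geometries optimised at B3LYP-D3(BJ)/def2-SVP, the saddle point's and those of the minima on both sides, the barrier in electronic energy above the separated molecules in the gas phase comes to 8.0 kcal/mol at B3LYP-D3(BJ)/def2-SVP, 12.4 kcal/mol at B3LYP/6-31G(d), 11.2 kcal/mol at M06-2X/6-31G(d), 14.7 kcal/mol at M06-2X/def2-TZVP and 11.9 kcal/mol at ωB97M-V/def2-TZVP. Three shifts go up beside that row. Set against B3LYP-D3(BJ)/def2-SVP, B3LYP/6-31G(d)//B3LYP-D3(BJ)/def2-SVP raises the barrier, counted from the separated molecules, by 4.4 kcal/mol, both in electronic energy in the gas phase. Next, set against B3LYP-D3(BJ)/def2-SVP, M06-2X/6-31G(d)//B3LYP-D3(BJ)/def2-SVP raises the barrier, counted from the separated molecules, by 3.2 kcal/mol, both in electronic energy in the gas phase. The third entry is this: set against B3LYP-D3(BJ)/def2-SVP, M06-2X/def2-TZVP//B3LYP-D3(BJ)/def2-SVP raises the barrier, counted from the separated molecules, by 6.7 kcal/mol, both in electronic energy in the gas phase.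

One more row goes on the board. Going from the gas phase to a conductor-like polarizable continuum model of toluene at B3LYP-D3(BJ)/def2-SVP, in electronic energy, raises the barrier, counted from the separated molecules, by 1.5 kcal/mol, and going from the gas phase to the SMD (solvation model based on density) continuum model of toluene at B3LYP-D3(BJ)/def2-SVP, in electronic energy, raises the barrier, counted from the separated molecules, by 1.1 kcal/mol. Likewise, going from the gas phase to a conductor-like polarizable continuum model of acetonitrile at B3LYP-D3(BJ)/def2-SVP, in electronic energy, raises the barrier, counted from the separated molecules, by 2.7 kcal/mol, and going from the gas phase to the SMD (solvation model based on density) continuum model of acetonitrile at B3LYP-D3(BJ)/def2-SVP, in electronic energy, raises the barrier, counted from the separated molecules, by 1.9 kcal/mol.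

Where does the step lead? The path has a reaction energy of -52.6 kcal/mol in electronic energy between the minima at the two ends of the path at B3LYP-D3(BJ)/def2-SVP in the gas phase. The step has a reaction energy of -59.1 kcal/mol in electronic energy between the minima at the two ends of the path at ωB97M-V/def2-TZVP//B3LYP-D3(BJ)/def2-SVP in the gas phase.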